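Let us start at the reactant end of the path, where the ring is closed and every bond stands as drawn, and put the step on the board: `O=[c:2]1[o:3][n:7][c:6]([CH2:1]c2ccc(-c3ccccc3F)cc2)[o:8]1>>O=[C:2]=[O:3].Fc1ccccc1-c1ccc([CH2:1][N:7]=[C:6]=[O:8])cc1`. The step drawn here, read from left to right, is a loss of carbon dioxide from a dioxazolone to an isocyanate (the Lossen type).

We read the left side atom by atom. The ring has five members: C2, O3, N7, C6 and O8, closing back onto C2. C2 sits between the two ring oxygens, O3 and O8, and carries a carbonyl oxygen outside the ring. N7 is bonded to O3 and double-bonded to C6. C6 bears O8 and, outside the ring, the methylene carbon C1, and C1 in turn carries the aryl ring with the fluorophenyl group.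

Now the right side. Carbon dioxide holds C2 and O3 with the carbonyl oxygen. In the isocyanate, C1 stands on N7, and C6 sits between N7 and O8. Comparing the two sides, C1-N7 forms, while C1-C6, N7-O3 and C2-O8 break. C6-O8 rises to a double bond. O3-C2 rises to a double bond. As drawn, C1 changes partner from C6 to N7.

We fix our terms at this point on the board. The level is B3LYP-D3(BJ)/def2-SVP in the gas phase and the energies are given in electronic energy, unless something else is named; a barrier is counted from the minimum at the reactant end of the path. By bond order is meant the Wiberg bond order in the IAO basis, by charge the IAO charge.

Where along the stretch of changing bonds does the transition state lie? The transition state comes at 36% of the stretch of the path in which the bonds change. Judged by how far the bond changes have come, the transition state is central.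

How high does that saddle point stand? The calculation finds a 37.1 kcal/mol barrier in electronic energy above the minimum at the reactant end of the path at B3LYP-D3(BJ)/def2-SVP in the gas phase. Beside it stands a 41.8 kcal/mol barrier in electronic energy above the minimum at the reactant end of the path at ωB97M-V/def2-TZVP//B3LYP-D3(BJ)/def2-SVP in the gas phase.

At the next point we look at N7-O3 and C2-O8 in the ring, and at C1 between C6 and N7: 50% into the stretch of the path in which the bonds change, the electronic energy at B3LYP-D3(BJ)/def2-SVP in the gas phase stands at 31.0 kcal/mol above the minimum at the reactant end of the path; C1-N7 is 2.11 Å long (bond order 0.29), C1-C6 is 1.69 Å long (0.58), N7-O3 is 2.18 Å long (0.10), C2-O8 is 2.34 Å long (0.07).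

Do these bonds change together or one after the other? Along the path C1-N7 lags behind N7-O3, and along the path C2-O8 changes before C1-C6.

The atom to watch now is C1, between C6 and N7: 99% into the stretch of the path in which the bonds change, the electronic energy at B3LYP-D3(BJ)/def2-SVP in the gas phase stands at 17.2 kcal/mol below the minimum at the reactant end of the path; C1-N7 is 1.54 Å long (bond order 0.85), C1-C6 is 2.09 Å long (0.07), N7-O3 is 2.89 Å long (0.00), C2-O8 is 2.55 Å long (0.01).

The point at 99% of that stretch is not the path's end: its energy stands 28.5 kcal/mol above the minimum at the product end of the path. The step has a reaction energy of -45.7 kcal/mol in electronic energy between the minima at the two ends of the path at B3LYP-D3(BJ)/def2-SVP in the gas phase.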